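`C/[CH:1]=[CH:10]/C.C[C:2](=[O:9])[O:6][OH:5]>>C[C@@H:1]1[C@@H:10](C)[O:5]1.C[C:2]([OH:9])=[O:6]`

`C/[CH:1]=[CH:10]/Br.C[C:2](=[O:9])[O:6][OH:5]>>C[C@H:1]1[C@H:10](Br)[O:5]1.C[C:2]([OH:9])=[O:6]`

One class holds both reactions shown: taken from left to right as drawn, either one is an epoxidation of an alkene by a peracid (the Prilezhaev reaction).

The single change between the two structures is the group on C10: a methyl group in the methyl member, a bromine atom in the bromo member. On the left-hand side of each reaction stand an alkene, with its double bond between C1 and C10, and the peracid, whose oxygen chain runs from C2 through O6 to O5, with H5 on O5 and O9 double-bonded to C2. On the right-hand side stand an epoxide, its ring made of C1, C10 and O5, and acetic acid. In both members C1-O5, C10-O5 and H5-O9 are new bonds, while O5-H5 and O5-O6 are lost. C1-C10 drops to a single bond, as does C2-O9, and O6-C2 rises to a double bond. The changed group sits directly on C10, an atom whose bonds change: on the left-hand side on a carbon of the double bond, on the right-hand side on a ring carbon bonded to O5.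

A difference of 1.0 kcal/mol or less is too close to call; above that, the lower reaction energy is the more negative or less positive one; one definition serves both members: right-hand side less left-hand side, taken between the separate, relaxed molecules of the two sides; reactants and products keep the structures optimised at B3LYP-D3(BJ)/def2-SVP, at whichever level their energy is computed; neither the kind of energy nor the medium changes: each number is an electronic reaction energy in the gas phase.

The methyl member's reaction energy at M06-2X/def2-TZVP amounts to -55.3 kcal/mol, the bromo member's to -54.0 kcal/mol, so that the methyl member lies 1.3 kcal/mol lower.

Taken at ωB97M-V/def2-TZVP, the reaction energy is -52.1 kcal/mol in the methyl member's case and -51.2 kcal/mol in the bromo member's, 0.9 kcal/mol from each other: no lower member is named.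

The difference, the bromo member's reaction energy less the methyl member's, is what a formal exchange would cost or give: the bromo member's reaction forwards together with the methyl member's backwards.

The methyl member's reaction energy shifts by +3.2 kcal/mol between M06-2X/def2-TZVP and ωB97M-V/def2-TZVP; the bromo member's shifts by +2.8 kcal/mol; the difference reads +1.3 kcal/mol at M06-2X/def2-TZVP and +0.9 kcal/mol at ωB97M-V/def2-TZVP and so changes by 0.4 kcal/mol.

The count for this class covers 756 pairs built from 492 reactions: the median sizes are 3.1 kcal/mol for the shift of a reaction energy and 0.2 kcal/mol for the change of a difference; in eight pairs out of ten the change stays at 0.4 kcal/mol or less; for the 420 pairs that can be ranked at M06-2X/def2-TZVP, the ranking at ωB97M-V/def2-TZVP is the same in 391, reversed in none and too close to call in 29; the pairs counted for the class include this pair.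

If a pair is a new one of this class, carry the difference at M06-2X/def2-TZVP over unchanged; eight times out of ten the difference at ωB97M-V/def2-TZVP lies within 0.4 kcal/mol of that; in 391 of the 420 ranked pairs the lower member stays the same; for a single reaction energy the median shift is 3.1 kcal/mol: at least twice a difference's 0.2 kcal/mol; whether either level is right in itself, these counts do not say.

This pair's own difference changes by 0.4 kcal/mol between the two settings, within the rule's 0.4 kcal/mol; at M06-2X/def2-TZVP the lower reaction energy belongs to the methyl member; at ωB97M-V/def2-TZVP the call is too close.

How often such an estimate holds was counted on some computed cases of the class; for further cases it may hold less often.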